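`CC(C)C[C:3]1=[CH:5]CCC[C@@H:6]1[N:9]=[N+:1]=[N-:4]`

A synthetic chemist looks first at what hangs on the ring. The ring has six carbons. C3 carries the isobutyl group and is double-bonded to C5, which carries one hydrogen. Next to C3 stands C6, which carries one hydrogen and the azide group, attached through N9. N1 is the central nitrogen of that azide and N4 its terminal one. The step as drawn is `CC(C)C[C:3]1=[CH:5]CCC[C@@H:6]1[N:9]=[N+:1]=[N-:4]>>CC(C)C[C:3]1=[CH:6]CCC[C@H:5]1[N:4]=[N+:1]=[N-:9]`. N4-C5 forms and N9-C6 breaks. C3-C5 drops to a single bond and C6-C3 rises to a double bond. C3 keeps its isobutyl group and stands in the ring double bond on both sides.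

As drawn, from left to right, this step is a [3,3]-sigmatropic shift of an allylic azide (Winstein rearrangement).

The two sides of this step are mirror images of one molecule, which a drawing without stereo marks does not show: the step is degenerate.

A chemist handed this step wants one figure for the barrier. How high is it? What becomes of that figure when the kind of energy changes, and what when the method changes with the structures held fixed? And where does the step end up?

For the numbers that come, unless something else is named, an energy here is an electronic energy at ωB97M-V/def2-TZVP on geometries from B3LYP-D3(BJ)/def2-SVP in the gas phase, and a barrier is counted from the reactant at its lowest located minimum. The calculation finds a barrier of 26.7 kcal/mol in electronic energy above the reactant at its lowest located minimum at ωB97M-V/def2-TZVP//B3LYP-D3(BJ)/def2-SVP in the gas phase for this shift.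

Zero-point energy is the energy of vibration that every molecule keeps even in its lowest vibrational state. Counting that term, the saddle point stands at a barrier of 25.3 kcal/mol in electronic energy with zero-point energy above the reactant at its lowest located minimum at ωB97M-V/def2-TZVP//B3LYP-D3(BJ)/def2-SVP in the gas phase. Enthalpy comes next, with a barrier of 25.1 kcal/mol in enthalpy above the reactant at its lowest located minimum at ωB97M-V/def2-TZVP//B3LYP-D3(BJ)/def2-SVP in the gas phase. For free energy, the harmonic treatment gives a barrier of 25.7 kcal/mol in free energy (harmonic, 1 atm) above the reactant at its lowest located minimum at ωB97M-V/def2-TZVP//B3LYP-D3(BJ)/def2-SVP in the gas phase. Treating the low modes after Grimme brings a barrier of 25.5 kcal/mol in free energy (low modes after Grimme, 1 atm) above the reactant at its lowest located minimum at ωB97M-V/def2-TZVP//B3LYP-D3(BJ)/def2-SVP in the gas phase. A change of standard state brings a barrier of 25.7 kcal/mol in free energy (harmonic, 1 M) above the reactant at its lowest located minimum at ωB97M-V/def2-TZVP//B3LYP-D3(BJ)/def2-SVP in the gas phase and a barrier of 25.5 kcal/mol in free energy (low modes after Grimme, 1 M) above the reactant at its lowest located minimum at ωB97M-V/def2-TZVP//B3LYP-D3(BJ)/def2-SVP in the gas phase.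

The same walk can be made with the method that produced the geometries, setting each kind against the bare electronic energy. Going from electronic energy to electronic energy with zero-point energy at B3LYP-D3(BJ)/def2-SVP in the gas phase lowers the barrier, counted from the reactant at its lowest located minimum, by 1.4 kcal/mol. Likewise, going from electronic energy to enthalpy at B3LYP-D3(BJ)/def2-SVP in the gas phase lowers the barrier, counted from the reactant at its lowest located minimum, by 1.6 kcal/mol. For free energy, going from electronic energy to free energy (harmonic, 1 atm) at B3LYP-D3(BJ)/def2-SVP in the gas phase moves the barrier, counted from the reactant at its lowest located minimum, by 1.0 kcal/mol, which counts as about the same, and going from electronic energy to free energy (low modes after Grimme, 1 atm) at B3LYP-D3(BJ)/def2-SVP in the gas phase lowers the barrier, counted from the reactant at its lowest located minimum, by 1.2 kcal/mol. The standard state comes in here as well: going from electronic energy to free energy (harmonic, 1 M) at B3LYP-D3(BJ)/def2-SVP in the gas phase moves the barrier, counted from the reactant at its lowest located minimum, by 1.0 kcal/mol, which counts as about the same, and going from electronic energy to free energy (low modes after Grimme, 1 M) at B3LYP-D3(BJ)/def2-SVP in the gas phase lowers the barrier, counted from the reactant at its lowest located minimum, by 1.2 kcal/mol.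

Now the kind of energy stays put and the method changes. Keeping the structures of the saddle point and of the minima on both sides as B3LYP-D3(BJ)/def2-SVP gave them, the barrier in electronic energy above the reactant at its lowest located minimum in the gas phase is 23.7 kcal/mol at B3LYP-D3(BJ)/def2-SVP, 27.2 kcal/mol at M06-2X/6-31G(d), 27.2 kcal/mol at PBE0-D3(BJ)/def2-SVP, 24.9 kcal/mol at PBE0-D3(BJ)/def2-TZVP and 26.7 kcal/mol at ωB97M-V/def2-TZVP. Taking the methods one at a time, set against B3LYP-D3(BJ)/def2-SVP, M06-2X/6-31G(d)//B3LYP-D3(BJ)/def2-SVP raises the barrier, counted from the reactant at its lowest located minimum, by 3.5 kcal/mol, both in electronic energy in the gas phase. Next, set against B3LYP-D3(BJ)/def2-SVP, PBE0-D3(BJ)/def2-SVP//B3LYP-D3(BJ)/def2-SVP raises the barrier, counted from the reactant at its lowest located minimum, by 3.5 kcal/mol, both in electronic energy in the gas phase. And set against B3LYP-D3(BJ)/def2-SVP, PBE0-D3(BJ)/def2-TZVP//B3LYP-D3(BJ)/def2-SVP raises the barrier, counted from the reactant at its lowest located minimum, by 1.2 kcal/mol, both in electronic energy in the gas phase.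

Where does the step lead? The geometry's own method shows a -0.8 kcal/mol reaction energy in electronic energy between the minima at the two ends of the path at B3LYP-D3(BJ)/def2-SVP in the gas phase. The path ends with a -0.7 kcal/mol reaction energy in electronic energy between the minima at the two ends of the path at ωB97M-V/def2-TZVP//B3LYP-D3(BJ)/def2-SVP in the gas phase.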